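`COC1=[CH:9][C@@:5]2(C(C)(C)C)[N:2]=[N:6][C@@H:7]1[N:4]=[N:8]2`

A: C5 carries the tert-butyl group and is bonded to N2, N8 and C9. C7 carries a hydrogen and is bonded to N4, N6 and the methoxy-bearing carbon, which is double-bonded to C9.

B: What does the step do to them?

A: The step as drawn is `COC1=[CH:9][C@@:5]2(C(C)(C)C)[N:2]=[N:6][C@@H:7]1[N:4]=[N:8]2>>COc1[cH:7][n:6][n:2][c:5](C(C)(C)C)[cH:9]1.[N:4]#[N:8]`. C5-N8 and N4-C7 break. N4 and N8 leave as dinitrogen. The ring of the organic product has six atoms. As drawn, from left to right, this step is a retro-Diels-Alder loss of dinitrogen from the bicyclic adduct of an azine and an alkyne.

B: How high should the barrier be, judging from the structures?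

A: The forecaster reasoned that the electrons for the fragmentation were already in place. It expected the incipient triple bond and the forming ring to stabilise an early saddle point. Both should ease the climb.

B: And the energy of the whole step?

A: The forecaster expected a strongly downhill step. It reasoned that dinitrogen and the new ring would repay two carbon-nitrogen single bonds.

B: What comes out of the calculation?

A: Here the level is ωB97M-V/def2-TZVP//B3LYP-D3(BJ)/def2-SVP in the gas phase, energies are told in electronic energy and a barrier is measured from the reactant at its lowest located minimum, save where something else is named. The calculation finds a 2.2 kcal/mol barrier above the reactant at its lowest located minimum, in electronic energy at ωB97M-V/def2-TZVP//B3LYP-D3(BJ)/def2-SVP in the gas phase. Concerning that climb, the blind forecast of 6.0 kcal/mol for the barrier in electronic energy above the reactant at its lowest located minimum at ωB97M-V/def2-TZVP//B3LYP-D3(BJ)/def2-SVP in the gas phase proved 3.8 kcal/mol too high.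

B: That is the bare electronic energy. Take it through the other kinds.

A: Next comes a 1.5 kcal/mol barrier above the reactant at its lowest located minimum, in electronic energy with zero-point energy at ωB97M-V/def2-TZVP//B3LYP-D3(BJ)/def2-SVP in the gas phase. Then stands a 1.4 kcal/mol barrier above the reactant at its lowest located minimum, in enthalpy at ωB97M-V/def2-TZVP//B3LYP-D3(BJ)/def2-SVP in the gas phase. The free energy of activation is the difference in free energy between the saddle point and the reactant, the quantity on which a rate depends. The first such figure is a 1.5 kcal/mol barrier above the reactant at its lowest located minimum, in free energy (harmonic, 1 atm) at ωB97M-V/def2-TZVP//B3LYP-D3(BJ)/def2-SVP in the gas phase. A different treatment of the soft vibrations yields a 1.5 kcal/mol barrier above the reactant at its lowest located minimum, in free energy (low modes after Grimme, 1 atm) at ωB97M-V/def2-TZVP//B3LYP-D3(BJ)/def2-SVP in the gas phase. The other standard state yields a 1.5 kcal/mol barrier above the reactant at its lowest located minimum, in free energy (harmonic, 1 M) at ωB97M-V/def2-TZVP//B3LYP-D3(BJ)/def2-SVP in the gas phase. Its counterpart is a 1.5 kcal/mol barrier above the reactant at its lowest located minimum, in free energy (low modes after Grimme, 1 M) at ωB97M-V/def2-TZVP//B3LYP-D3(BJ)/def2-SVP in the gas phase.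

B: And with the same geometries under other functionals?

A: Keeping the structures of the saddle point and of the minima on both sides as B3LYP-D3(BJ)/def2-SVP gave them, the barrier in electronic energy above the reactant at its lowest located minimum in the gas phase is 1.2 kcal/mol at B3LYP-D3(BJ)/def2-SVP, 1.0 kcal/mol at B3LYP/6-31G(d), 2.6 kcal/mol at PBE0-D3(BJ)/def2-SVP, 2.5 kcal/mol at ωB97X-D/6-311+G(d,p) and 2.2 kcal/mol at ωB97M-V/def2-TZVP.

B: Set each against the functional of the geometry.

A: In the first comparison, going from B3LYP-D3(BJ)/def2-SVP to B3LYP/6-31G(d)//B3LYP-D3(BJ)/def2-SVP, in electronic energy in the gas phase, moves the barrier, counted from the reactant at its lowest located minimum, by 0.2 kcal/mol: the two values count as about the same (this shift includes the effect of dropping the dispersion correction). Meanwhile, going from B3LYP-D3(BJ)/def2-SVP to PBE0-D3(BJ)/def2-SVP//B3LYP-D3(BJ)/def2-SVP, in electronic energy in the gas phase, raises the barrier, counted from the reactant at its lowest located minimum, by 1.4 kcal/mol. Likewise, going from B3LYP-D3(BJ)/def2-SVP to ωB97X-D/6-311+G(d,p)//B3LYP-D3(BJ)/def2-SVP, in electronic energy in the gas phase, raises the barrier, counted from the reactant at its lowest located minimum, by 1.3 kcal/mol.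

B: What about a surrounding continuum?

A: At B3LYP-D3(BJ)/def2-SVP, in electronic energy, a conductor-like polarizable continuum model of acetonitrile in place of the gas phase moves the barrier, counted from the reactant at its lowest located minimum, by 0.1 kcal/mol: the two values count as about the same. In the second case, at B3LYP-D3(BJ)/def2-SVP, in electronic energy, the SMD (solvation model based on density) continuum model of acetonitrile in place of the gas phase moves the barrier, counted from the reactant at its lowest located minimum, by 0.2 kcal/mol: the two values count as about the same. Turning to toluene, at B3LYP-D3(BJ)/def2-SVP, in electronic energy, a conductor-like polarizable continuum model of toluene in place of the gas phase moves the barrier, counted from the reactant at its lowest located minimum, by 0.0 kcal/mol: the two values count as about the same. Finally, at B3LYP-D3(BJ)/def2-SVP, in electronic energy, the SMD (solvation model based on density) continuum model of toluene in place of the gas phase moves the barrier, counted from the reactant at its lowest located minimum, by 0.1 kcal/mol: the two values count as about the same.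

B: Where does the step lead?

A: The path ends with a -63.8 kcal/mol reaction energy between the minima at the two ends of the path, in electronic energy at ωB97M-V/def2-TZVP//B3LYP-D3(BJ)/def2-SVP in the gas phase. The same minima show a -63.5 kcal/mol reaction energy between the minima at the two ends of the path, in electronic energy at B3LYP-D3(BJ)/def2-SVP in the gas phase. Full separation gives a -61.6 kcal/mol reaction energy between the separate, relaxed molecules of the two sides, in electronic energy at ωB97M-V/def2-TZVP//B3LYP-D3(BJ)/def2-SVP in the gas phase. The blind forecast of -62.0 kcal/mol for the reaction energy in electronic energy between the separate, relaxed molecules of the two sides at ωB97M-V/def2-TZVP//B3LYP-D3(BJ)/def2-SVP in the gas phase proved 0.4 kcal/mol too low, which counts as a hit.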